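I start at the reactant end, with every bond still as drawn. The molecule is `C[C@@H]1[C@H](C)[C@@H:3]1[C:6]#[N:7]`. I see a three-membered carbon ring. Two of its carbons carry a methyl group each. The remaining ring carbon is C3, and it carries the cyano group. C3 is bonded to C6, and C6 is triply bonded to N7. No atom bears a formal charge.

Now I read the product, `C[C@@H]1[C@H](C)[C@@H:3]1[N+:7]#[C-:6]`. The ring is still there, and so are both methyl groups. The two-atom group has turned round. C3 now holds N7, which bears a positive formal charge, and C6 sits at the outer end with a negative one. The whole event is `C[C@@H]1[C@H](C)[C@@H:3]1[C:6]#[N:7]>>C[C@@H]1[C@H](C)[C@@H:3]1[N+:7]#[C-:6]`.

I list the changes. C3-C6 breaks. C3-N7 forms. The triple bond is drawn triple on both sides, and I leave it alone. Only three atoms take part: C3, C6 and N7. At the transition state they make a ring of three atoms.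

What is open? How high is the climb? Where on the path does the transition state lie? Do the two bonds change in one go or in separate stages? And where do the atoms stand near the product end?

I need two conventions in place. On bonding: the bond orders are of Wiberg's kind, in the IAO basis. On energy: unless something else is named, an energy here is an electronic energy at B3LYP-D3(BJ)/def2-SVP in the gas phase, and a barrier is counted from the minimum at the reactant end of the path.

I step onto the path and look at C3 and its two partners. How close has N7 come, and what does C6 still hold? The calculation gives this answer: at 25% of the stretch of the path in which the bonds change the electronic energy at B3LYP-D3(BJ)/def2-SVP in the gas phase is 62.7 kcal/mol above the minimum at the reactant end of the path, with C3-N7 at 1.98 Å (bond order 0.26), C3-C6 at 1.63 Å (0.79).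

Next I look for the top. According to the calculation, the transition state lies at 37% of the stretch of the path in which the bonds change. For the climb itself the calculation gives a barrier of 65.2 kcal/mol in electronic energy above the minimum at the reactant end of the path at B3LYP-D3(BJ)/def2-SVP in the gas phase. With the second method on the same geometry it gives a barrier of 61.1 kcal/mol in electronic energy above the minimum at the reactant end of the path at ωB97M-V/def2-TZVP//B3LYP-D3(BJ)/def2-SVP in the gas phase. How is that position to be judged? By the calculation, judged by how far the bond changes have come, the transition state is early.

Now the question of stages. In the calculation, along the path the bonds change in one stage. I want each bond's midpoint as well. For the new bond, C3-N7 reaches half of its change at 44% of the stretch of the path in which the bonds change. For the old one, C3-C6 reaches half of its change at 45% of that stretch.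

I move on past the top, toward the product end. What I want to see there is C3 with N7 attached and C6 swung outward. How much of the old contact remains, and what energy does the molecule carry there? The calculation finds that at 96% of the stretch of the path in which the bonds change the electronic energy at B3LYP-D3(BJ)/def2-SVP in the gas phase is 42.8 kcal/mol above the minimum at the reactant end of the path, with C3-N7 at 1.46 Å (bond order 0.93), C3-C6 at 2.27 Å (0.06).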